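`CC(=O)c1ccc([C:10](=[O:4])[CH:2]=[C:9]=[O:1])cc1.[CH2:5]=[O:6]>>CC(=O)c1ccc([C:10]2=[CH:2][C:9](=[O:1])[O:6][CH2:5][O:4]2)cc1`

`CC(=O)c1ccc([C:10](=[O:4])[CH:2]=[C:9]=[O:1])cc1.FC(F)(F)[CH:5]=[O:6]>>CC(=O)c1ccc([C:10]2=[CH:2][C:9](=[O:1])[O:6][C@@H:5](C(F)(F)F)[O:4]2)cc1`

The pair shown is made of two reactions of a single class: from left to right as drawn, a [4+2] cycloaddition of an alpha-oxoketene with a carbonyl compound to a 1,3-dioxin-4-one each time.

The hydrogen member and the trifluoromethyl member differ at one position: the group on C5 is a hydrogen atom in the hydrogen member and a trifluoromethyl group in the trifluoromethyl member. On the left-hand side of each reaction stand two molecules. One is common to both members, an alpha-oxoketene in which C10 carries the ketone oxygen O4 and a para-acetylphenyl ring, C2 carries one hydrogen, and C9 is the ketene carbon, doubly bonded to C2 and to O1. The other is the carbonyl partner, with C5 doubly bonded to O6: formaldehyde in the hydrogen member, trifluoroacetaldehyde in the trifluoromethyl member. On the right-hand side of each reaction stands a single molecule with a six-membered ring that holds two oxygen atoms. This ring runs from C10 through C2, C9, O6, C5 and O4 back to C10. Two bonds are new on that side: O4-C5 forms and C9-O6 forms. O4-C10 drops to a single bond, C2-C9 drops to a single bond and C5-O6 drops to a single bond, while C10-C2 rises to a double bond. None of the atom pairs bonded on the left-hand side comes apart. The changed group sits directly on C5, an atom whose bonds change, on both sides: on the left-hand side C5 is the carbonyl carbon of the partner, and on the right-hand side it is the ring carbon between O4 and O6.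

The same structures, those optimised at B3LYP-D3(BJ)/def2-SVP, are used at both levels; neither the kind of energy nor the medium changes: each number is an electronic reaction energy in the gas phase; right-hand side less left-hand side, taken between the separate, relaxed molecules of the two sides: that is either member's reaction energy; lower means more negative or less positive, and a lower member is named only where the two differ by more than 1.0 kcal/mol.

At M06-2X/def2-TZVP the hydrogen member shows a reaction energy of -37.8 kcal/mol, the trifluoromethyl member one of -36.5 kcal/mol, so that the hydrogen member lies 1.3 kcal/mol lower.

At ωB97M-V/def2-TZVP the reaction energy of the hydrogen member is -34.9 kcal/mol and that of the trifluoromethyl member -34.0 kcal/mol; with a difference of 0.9 kcal/mol no lower member is named.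

On paper, the trifluoromethyl member's reaction forwards and the hydrogen member's backwards add up to an exchange, whose energy is the trifluoromethyl member's reaction energy less the hydrogen member's.

The shifts from M06-2X/def2-TZVP to ωB97M-V/def2-TZVP are +2.9 kcal/mol (the hydrogen member) and +2.5 kcal/mol (the trifluoromethyl member); that takes the difference from +1.3 kcal/mol to +0.9 kcal/mol: a change of 0.4 kcal/mol.

For 824 pairs from 468 reactions of the class, 0.3 kcal/mol is the median size of a difference's change, 1.9 kcal/mol that of a reaction energy's shift; in eight pairs out of ten the change is 0.5 kcal/mol or less; a lower member can be named at M06-2X/def2-TZVP in 567 pairs: at ωB97M-V/def2-TZVP the same member is lower in 527, the other in none, and the call is too close in 40; this pair is part of that count.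

On a further pair from this class, carry the difference at M06-2X/def2-TZVP over unchanged; eight times out of ten the difference at ωB97M-V/def2-TZVP lies within 0.5 kcal/mol of that; the lower member stays the lower in 527 of 567 pairs that can be ranked; the 0.3 kcal/mol of a difference compares with 1.9 kcal/mol for a reaction energy on its own: at least double; what is measured is the change of level, not the error of either level.

Held against that rule, this pair's difference changes by 0.4 kcal/mol, within the rule's 0.5 kcal/mol; at M06-2X/def2-TZVP the lower reaction energy belongs to the hydrogen member; at ωB97M-V/def2-TZVP the call is too close.

How often such an estimate holds was counted on some computed cases of the class; for further cases it may hold less often.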